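`[cH:6]1[c:2]([nH]c2ccc(Nc3nccc(-c4cccnc4)n3)cc21)[C:7](=[O:1])[NH:3][c:4]1ccc(cc1C)C`

Look first at what sits on either side of the bond. On one side is a carbonyl carbon, C7, holding O1 and joined at C2 to an indole. On the other is a nitrogen, N3, holding H3 and, through C4, a dimethylphenyl ring. Here is the whole molecule: `[cH:6]1[c:2]([nH]c2ccc(Nc3nccc(-c4cccnc4)n3)cc21)[C:7](=[O:1])[NH:3][c:4]1ccc(cc1C)C`. The moving part is C7-N3, the bond between those atoms. What motion do you have here? What happens here is a turn about the carbon-nitrogen bond in an N-aryl amide. You will hear a forecast first and the calculation after it. Behind the structures and energies stands OrbMol v2, a neural network potential.

The forecast came first, made from the drawing, the kind of step and a note on the starting form, with no number in hand. The forecaster saw H3 beside O1 at the start, which put the aryl ring opposite the oxygen and against the indole, and took this for the less favoured cis-type amide, with the ordinary trans-type form as the end, so the motion looked downhill and the climb from the start smaller than the one back. The barrier, the forecaster reasoned, came from losing overlap between the nitrogen lone pair and the carbonyl, and that overlap looked weaker here than in a simple alkyl amide: the indole already donated into the carbonyl at C7, and the aryl group on N3 drew on the lone pair too, though its ortho methyl twisted the ring and limited this. Contact between that ring and the indole edge at C6 also seemed to destabilise the start, with some of the strain released on rotation. With nothing around the molecule to stabilise the polar planar amide, the barrier again looked modest. At the saddle point the forecaster pictured N3 going pyramidal and C7-N3 losing its partial double-bond character, stretching toward a single bond between a carbonyl carbon and an amine nitrogen, while C7-O1 shortened a little.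

What did the calculation find? Values are gas-phase electronic energy, counted from the starting form, save where noted. The start faces a climb of 14.4 kcal/mol in electronic energy to the saddle point and a barrier of 12.9 kcal/mol in free energy (298 K, one atmosphere, low modes after Grimme). The path was followed from a single initial conformer. And the verdict on that climb? For the barrier in electronic energy the guess stood at 13.5 kcal/mol, 0.9 kcal/mol too low. Where does the path end? The end lies at 0.4 kcal/mol in electronic energy against the start, which counts as level. In free energy at 298 K, the end minus the start is -0.4 kcal/mol.

How does the turn look? The side of O1 is held by H3 at the outset and by C4 at the finish. At the top H3 and C4 straddle the carbonyl plane and lean toward O1. At the outset the torsion O1-C7-N3-H3 is about 0°, at the top 70°, at the finish about 175°. The torsion O1-C7-N3-C4 is about 170° at the outset, -60° at the top and about 0° at the finish. And the axis? C7-N3 goes from 1.36 Å at the outset to 1.44 Å at the top and to 1.36 Å at the finish. For the axis at the saddle point the guess, 1.44 Å, equals what was computed. The sum of the three bond angles at N3 reads about 340° at the top, against 359° at the outset and 360° at the finish. C7-O1 comes to 1.21 Å at the top, against 1.22 Å at the outset and 1.22 Å at the finish. Does anything turn along with it? The group joined through C4-N3 turns as well. The tilt about C7-C2, counted from flat, goes from about 10° at the outset to about 5° at the top and to about 10° at the finish. Whose energies stand behind these figures? OrbMol v2 mimics ωB97M-V with def2-TZVPD. One last route remains. Only one of the two paths over the top was followed.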